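Let us put the reaction on the board and read it slowly: `C[C:9]1=[N+:1]([O-:6])CCC1.C[C:2](CO)=[CH2:7]>>C[C@@:9]12CCC[N:1]1[O:6][C@@:2](C)(CO)[CH2:7]2`. Partner A is `C[C:9]1=[N+:1]([O-:6])CCC1`, which bears N1, O6 and C9, and partner B is `[CH2:7]=[C:2](C)CO`, which bears C2 and C7. We start with what sits on the reacting atoms. The ring of partner A has five atoms. C9 is a ring carbon that carries a methyl group and is double-bonded to N1. N1 bears a formal positive charge, and O6 sits on N1 with a formal negative charge. On partner B, C2 carries a methyl group and a hydroxymethyl group, while C7 is a methylene end.

As drawn, from left to right, this step is a 1,3-dipolar cycloaddition of a nitrone to an alkene.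

Two bonds have to form: C9-C7 and O6-C2. C9-N1 drops to a single bond, and C7-C2 drops to a single bond. That leaves us with a row of open questions. How long are the new bonds at the saddle point? How far has each one come? Which partner gives electrons? How high is the climb, and where does the step end?

We take the geometry to begin with. The optimised saddle point, which is endo with methyl as the reference group on the alkene, has lengths of 2.11 Å for C9-C7 and 2.13 Å for O6-C2 at the transition state, and it shows a single imaginary frequency of 423i cm-1. The optimised product has C9-C7 at 1.56 Å at the product end of the path and O6-C2 at 1.46 Å.

Now we need a measure of progress, and here bond orders are Wiberg bond orders in the IAO basis and charges are IAO charges, at B3LYP-D3(BJ)/def2-SVP. C9-C7 has made 46% of its change in bond order at the transition state, and O6-C2 has made 37% of its change in bond order. What about the two drawn double bonds? The saddle point carries a bond order of 1.27 for C9-N1 and a bond order of 1.45 for C7-C2. So where does this structure lie between the two ends? This is a central transition state, and along the path the bonds change in one stage.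

Next we turn to the electrons. We compare the two possible orbital pairings: the gap from the HOMO of partner B to the LUMO of partner A at B3LYP-D3(BJ)/def2-SVP, 6.8 eV, is larger than the gap from the HOMO of partner A to the LUMO of partner B at B3LYP-D3(BJ)/def2-SVP, 5.6 eV. Counting the charge on each molecule, the calculation finds a net charge of -0.01 e on partner A at the transition state beside a net charge of 0.01 e on partner B at the transition state.

Now for the height of the climb. Unless something else is named, an energy here is a free energy (low modes after Grimme, 1 atm) at M06-2X/def2-TZVP on geometries from B3LYP-D3(BJ)/def2-SVP in the gas phase and a barrier is counted from the complex of the two partners. Our colleagues will ask how much the answer depends on the functional, so we write them all down: the barrier in free energy (low modes after Grimme, 1 atm) above the complex of the two partners in the gas phase, always with the saddle point and the minima on both sides as optimised at B3LYP-D3(BJ)/def2-SVP, comes to 24.8 kcal/mol at B3LYP-D3(BJ)/def2-SVP, 24.6 kcal/mol at B3LYP-D3(BJ)/6-31G(d), 24.5 kcal/mol at PBE0-D3(BJ)/def2-TZVP, 26.5 kcal/mol at ωB97X-D/def2-SVP and 27.9 kcal/mol at M06-2X/def2-TZVP. And where does the step end? The calculation gives a reaction energy of -11.8 kcal/mol in free energy (low modes after Grimme, 1 atm) between the minima at the two ends of the path at M06-2X/def2-TZVP//B3LYP-D3(BJ)/def2-SVP in the gas phase.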